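`O=[C:5]=[CH2:3].C1C[CH:8]=[CH:6]O1`

Which bonds have to be made between C3, C5, C6 and C8, and which have to be broken? You can read that off the reaction itself: `O=[C:5]=[CH2:3].C1C[CH:8]=[CH:6]O1>>O=[C:5]1[CH2:3][C@H:6]2OCC[C@@H:8]12`. The step drawn here, read from left to right, is a [2+2] cycloaddition of a ketene with an alkene to a cyclobutanone. On the left you have two molecules. The ketene is a chain of oxygen, C5 and C3, with a double bond on each side of C5. The alkene is a five-membered ring of one oxygen and four carbons, and its double bond is C8-C6. What is new on the right? C3-C6 forms and C5-C8 forms. What is gone? Two double bonds: C3-C5 drops to a single bond, and C8-C6 drops to a single bond. And what sits at the reacting atoms? C3 is a methylene end with two hydrogens, and C5 carries the oxygen. C6 has one hydrogen and the ring oxygen; C8 has one hydrogen and a ring methylene. The product, `O=[C:5]1[CH2:3][C@H:6]2OCC[C@@H:8]12`, is one molecule of two fused rings, a four-membered ketone ring and a five-membered ring holding the ether oxygen, and they share C6-C8.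

A reaction energy is the difference between the separate, relaxed molecules of the two sides; one set of geometries, optimised at B3LYP-D3(BJ)/def2-SVP, serves both levels; the energies are electronic, in the gas phase. The reaction energy of this step is -20.7 kcal/mol at B3LYP/def2-SVP, -26.0 kcal/mol at B3LYP-D3(BJ)/def2-SVP; the shift is -5.3 kcal/mol. Among the 85 steps counted for this class, the median shift is -6.2 kcal/mol, with eight of ten between -7.5 kcal/mol and -5.0 kcal/mol; among those counted, this step lies inside that span. As to a further step of the class, the estimate of the reaction energy at B3LYP-D3(BJ)/def2-SVP is the value at B3LYP/def2-SVP less 6.2 kcal/mol; 1.3 kcal/mol is the margin, as far as that span reaches from the median; it is the shift's spread that the margin measures: how near either level comes to the true value is another matter. For this step the rule yields -20.7 kcal/mol less 6.2 kcal/mol, that is -26.9 kcal/mol, against -26.0 kcal/mol at B3LYP-D3(BJ)/def2-SVP, a gap of 0.9 kcal/mol, inside the margin.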